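What barrier and what transition state belong to the step `COC(=O)[c:1]1[cH:5][cH:3]o[cH:9]1.c1coc([CH:4]=[O:2])n1>>COC(=O)[C:1]1=[CH:5][C@H:3]2O[C@@H:9]1[O:2][C@@H:4]2c1ncco1`?

The forecaster could see the structures, the bonds that change, the level and the medium; it could see no number of the calculation, neither an energy nor a distance. As drawn, from left to right, this step is a hetero-Diels-Alder reaction of a diene with a heterodienophile. Partner A is `COC(=O)[c:1]1[cH:5][cH:3]o[cH:9]1`, which bears C1, C3, C5 and C9, and partner B is `[O:2]=[CH:4]c1ncco1`, which bears O2 and C4.

Read from the drawing, partner A is a five-membered ring of C1, C5, C3, C9 and one oxygen atom, and that oxygen joins C3 to C9. The ester group stands on C1, the carbon next to C9. Partner B carries its carbonyl group, made of C4 and O2, on an oxazole ring. Two bonds form, C3-C4 and C9-O2, and the ring oxygen of partner A becomes a bridge between C3 and C9. In the same step C5-C1 rises to a double bond, while C3-C5, C1-C9 and C4-O2 each drops to a single bond.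

The forecaster reasoned that the ring of partner A would give up its aromatic stabilisation in this step. It argued that the carbonyl group would be a weak partner for that ring, and it concluded that both points would push the barrier up. The forecaster reasoned that the ester group on C1 would make the ring less nucleophilic overall, but that C3 would be its most nucleophilic site. The oxazole ring should activate the carbonyl carbon C4, and C3 should attack that carbon. The forecaster expected C3-C4 to be the shorter of the two forming bonds at the transition state, and it expected C9-O2 to lag well behind. The transition state should sit at a central position on the path because the ring would have to give up its stabilisation while the new bonds would be only partly formed. The forecaster judged that the product would gain only modest stabilisation, and that point should keep the transition state from being early.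

The answer starts from the optimised saddle point, which has its reacting atoms in a ring of six atoms, exo, and carries a single imaginary frequency of 569i cm-1. For the carbon-carbon bond, the optimised structure shows C3-C4 at 1.95 Å at the transition state. The forecast of 2.05 Å for C3-C4 is 0.10 Å longer than the calculated value and counts as a hit. The carbon-oxygen bond stands in the same structure with C9-O2 at 1.87 Å. The forecast of 2.45 Å for C9-O2 is 0.58 Å longer than the calculated value. The forecast that C3-C4 would be the shorter of the two forming bonds does not hold. Their final values are C3-C4 at 1.58 Å at the product end of the path and C9-O2 at 1.45 Å.

How far have the bonds come? The charges are IAO charges and the bond orders are of Wiberg's kind, in the IAO basis, at B3LYP-D3(BJ)/def2-SVP. The two forming bonds stand at a C3-C4 bond order of 0.54 at the transition state and a C9-O2 bond order of 0.46. Within the ring of partner A the structure has a C5-C1 bond order of 1.55, a C3-C5 bond order of 1.22 and a C1-C9 bond order of 1.16. The carbonyl group of partner B stands at a C4-O2 bond order of 1.31. Measured against the two ends of the path, C3-C4 has made 59% of its change in bond order, and C9-O2 has made 51% of its change in bond order. The two forming bonds have made 55% of their change in bond order on average. Along the path the bonds change in one stage. The blind forecast that the transition state would be central holds: the transition state is central. Between the two molecules, charge has moved: partner A has given up 0.28 e of charge at the transition state, and partner B has taken up 0.28 e of charge at the transition state.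

What remains is the energy of this structure. The level is M06-2X/def2-TZVP//B3LYP-D3(BJ)/def2-SVP in the gas phase, the energies are given in electronic energy and a barrier is counted from the separated molecules, unless something else is named. Reaching the saddle point costs each molecule its own distortion, and the electronic distortion energy of partner A at B3LYP-D3(BJ)/def2-SVP in the gas phase, 30.6 kcal/mol, is larger than that of partner B, 17.3 kcal/mol. With the attraction between the molecules in the account, the 30.6 kcal/mol of electronic energy to distort partner A, the 17.3 kcal/mol of electronic energy to distort partner B and the electronic interaction energy of -24.7 kcal/mol between them add up to the barrier of 23.2 kcal/mol in electronic energy above the separated molecules at B3LYP-D3(BJ)/def2-SVP in the gas phase. The whole step comes with a 4.5 kcal/mol reaction energy at M06-2X/def2-TZVP//B3LYP-D3(BJ)/def2-SVP in the gas phase, in electronic energy, between the separate, relaxed molecules of the two sides. The climb to the saddle point comes out as a 24.2 kcal/mol barrier at M06-2X/def2-TZVP//B3LYP-D3(BJ)/def2-SVP in the gas phase, in electronic energy, above the separated molecules. The blind forecast of 27.0 kcal/mol for the barrier in electronic energy above the separated molecules at M06-2X/def2-TZVP//B3LYP-D3(BJ)/def2-SVP in the gas phase lies 2.8 kcal/mol over the calculated value.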